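Drawn in full, the step is `c1coc(-[c:1]2nc[cH:4][n:9][n:7]2)c1.COCC[C:5]#[CH:8]>>COCC[c:5]1[c:1](-c2ccco2)nc[cH:4][cH:8]1.[N:9]#[N:7]`. In the ring of the left-hand partner, C1 carries the furan ring and has N7 on one side and an unlabelled ring nitrogen on the other. C4 carries a hydrogen and stands next to N9, and N9 is bonded to N7, so the two adjacent nitrogens link C4 to C1 along one edge of the ring. In the alkyne, C5 carries the methoxyethyl chain and C8 a hydrogen. Two bonds must form, C1-C5 and C4-C8, and two must break, C1-N7 and N9-C4. N7 and N9 leave as dinitrogen, and the remaining ring atoms and the two alkyne carbons make up the substituted ring on the right.

The step drawn here, read from left to right, is a Diels-Alder reaction of a triazine or pyridazine with an alkyne in which dinitrogen leaves in the same kinetic step. From the saddle point the path followed at this level leads down to the aromatic ring and dinitrogen and passes the bicyclic adduct's geometry without stopping at a minimum.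

Three questions stand open for this one saddle point. How high is it? From which starting point is that height counted, and how far apart do the possible starting points lie? How does the height change when the method of the energy changes while the structures stay as they are?

For the height a convention is needed, and here energies are given in electronic energy at ωB97M-V/def2-TZVP//B3LYP-D3(BJ)/def2-SVP in the gas phase and a barrier is counted from the separated molecules, unless something else is named. On that footing the calculation finds a barrier of 24.1 kcal/mol above the separated molecules, in electronic energy at ωB97M-V/def2-TZVP//B3LYP-D3(BJ)/def2-SVP in the gas phase.

The separated molecules are one zero. The two partners also meet in a complex at the reactant end of the path, and this minimum is a zero of its own. From it the climb comes out as a barrier of 28.5 kcal/mol above the complex of the two partners, in electronic energy at ωB97M-V/def2-TZVP//B3LYP-D3(BJ)/def2-SVP in the gas phase. The distance between the two zeros can be read at the level of the geometries as well. Counted from the complex of the two partners the barrier in electronic energy at B3LYP-D3(BJ)/def2-SVP in the gas phase is 7.4 kcal/mol higher than counted from the separated molecules. One caution: in a basis of this size each partner borrows the other's basis functions once the two are close, which lowers the complex and the transition state by a few kcal/mol against the separated molecules (basis-set superposition).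

Now the structures stay as they are, and only the method of the energy is varied. Side by side, keeping the structures of the saddle point and of the minima on both sides as B3LYP-D3(BJ)/def2-SVP gave them, the barrier in electronic energy above the separated molecules in the gas phase is 19.8 kcal/mol at B3LYP-D3(BJ)/def2-SVP, 23.7 kcal/mol at B3LYP-D3(BJ)/def2-TZVP, 22.5 kcal/mol at M06-2X/6-311+G(d,p), 24.6 kcal/mol at ωB97X-D/6-311+G(d,p) and 24.1 kcal/mol at ωB97M-V/def2-TZVP.

How far does each of these stand from the level of the geometry? First, set against B3LYP-D3(BJ)/def2-SVP, B3LYP-D3(BJ)/def2-TZVP//B3LYP-D3(BJ)/def2-SVP raises the barrier, counted from the separated molecules, by 3.9 kcal/mol; both barriers are in electronic energy in the gas phase. Next, set against B3LYP-D3(BJ)/def2-SVP, M06-2X/6-311+G(d,p)//B3LYP-D3(BJ)/def2-SVP raises the barrier, counted from the separated molecules, by 2.7 kcal/mol; both barriers are in electronic energy in the gas phase. Last, set against B3LYP-D3(BJ)/def2-SVP, ωB97X-D/6-311+G(d,p)//B3LYP-D3(BJ)/def2-SVP raises the barrier, counted from the separated molecules, by 4.8 kcal/mol; both barriers are in electronic energy in the gas phase.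

Where does the step lead? The path ends with a -93.3 kcal/mol reaction energy between the minima at the two ends of the path, in electronic energy at B3LYP-D3(BJ)/def2-SVP in the gas phase. The step shows a -95.7 kcal/mol reaction energy between the minima at the two ends of the path, in electronic energy at ωB97M-V/def2-TZVP//B3LYP-D3(BJ)/def2-SVP in the gas phase.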